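`C/[N:4]=[C:3](\c1ccc(-c2cccnc2)cc1)[N:5]=[N+:6]=[N-:8]`

Start with the drawing. C3 carries a benzene ring, which has a pyridine ring at its far end. C3 is also double-bonded to N4, and N4 carries a methyl group. The third group on C3 is the azide chain, attached through N5 and running on to N6 and N8. Counted along the chain, N4 and N8 are the two ends of a run of five atoms: N4, C3, N5, N6, N8. The step as drawn is `C/[N:4]=[C:3](\c1ccc(-c2cccnc2)cc1)[N:5]=[N+:6]=[N-:8]>>C[n:4]1[c:3](-c2ccc(-c3cccnc3)cc2)[n:5][n:6][n:8]1`. The new bond is N4-N8. The product carries a five-membered ring, with the methyl group and the aryl group on neighbouring ring atoms. The step drawn here, read from left to right, is an azide-tetrazole ring closure.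

The forecaster reasoned that the lone pair of N4 would push toward N8 as the electrons of the chain reorganised into the ring. It reasoned that the lowest open form would have the azide turned away. It thought that the cost of turning the azide inward would be built into the barrier. The forecaster judged that the closure would be easy and that the transition state would be early. It expected a release of energy, since the new ring would gain from delocalised electrons.

How high is the climb? For what comes next, energies are given in electronic energy at ωB97M-V/def2-TZVP//B3LYP-D3(BJ)/def2-SVP in the gas phase, unless something else is named, and a barrier is counted from the reactant at its lowest located minimum. The closure has a barrier of 13.8 kcal/mol in electronic energy above the reactant at its lowest located minimum at ωB97M-V/def2-TZVP//B3LYP-D3(BJ)/def2-SVP in the gas phase. The blind forecast of 17.0 kcal/mol for the barrier in electronic energy above the reactant at its lowest located minimum at ωB97M-V/def2-TZVP//B3LYP-D3(BJ)/def2-SVP in the gas phase came out 3.2 kcal/mol too high.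

There is a second place to start the count, on the path itself. Counted from there, the closure has a barrier of 13.8 kcal/mol in electronic energy above the minimum at the reactant end of the path at ωB97M-V/def2-TZVP//B3LYP-D3(BJ)/def2-SVP in the gas phase.

Now keep the structures and change the method. Keeping the structures of the saddle point and of the minima on both sides as B3LYP-D3(BJ)/def2-SVP gave them, the barrier in electronic energy above the reactant at its lowest located minimum in the gas phase is 13.0 kcal/mol at B3LYP-D3(BJ)/def2-SVP, 14.6 kcal/mol at M06-2X/6-31G(d), 16.7 kcal/mol at M06-2X/def2-TZVP, 13.8 kcal/mol at PBE0-D3(BJ)/def2-TZVP and 13.8 kcal/mol at ωB97M-V/def2-TZVP. Three of these methods can be set against the one that supplied the geometries. To begin with, in electronic energy in the gas phase, the change from B3LYP-D3(BJ)/def2-SVP to M06-2X/6-31G(d)//B3LYP-D3(BJ)/def2-SVP raises the barrier, counted from the reactant at its lowest located minimum, by 1.6 kcal/mol. Next, in electronic energy in the gas phase, the change from B3LYP-D3(BJ)/def2-SVP to M06-2X/def2-TZVP//B3LYP-D3(BJ)/def2-SVP raises the barrier, counted from the reactant at its lowest located minimum, by 3.7 kcal/mol. Finally, in electronic energy in the gas phase, the change from B3LYP-D3(BJ)/def2-SVP to PBE0-D3(BJ)/def2-TZVP//B3LYP-D3(BJ)/def2-SVP moves the barrier, counted from the reactant at its lowest located minimum, by 0.8 kcal/mol, which counts as about the same.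

Where does the step lead? The closure shows a reaction energy in electronic energy between the minima at the two ends of the path at B3LYP-D3(BJ)/def2-SVP in the gas phase that comes to -18.1 kcal/mol. The step has a reaction energy in electronic energy between the minima at the two ends of the path at ωB97M-V/def2-TZVP//B3LYP-D3(BJ)/def2-SVP in the gas phase that comes to -23.3 kcal/mol. The ring closure has a reaction energy in electronic energy between the separate, relaxed molecules of the two sides at ωB97M-V/def2-TZVP//B3LYP-D3(BJ)/def2-SVP in the gas phase that comes to -23.4 kcal/mol. The blind forecast of -13.0 kcal/mol for the reaction energy in electronic energy between the separate, relaxed molecules of the two sides at ωB97M-V/def2-TZVP//B3LYP-D3(BJ)/def2-SVP in the gas phase came out 10.4 kcal/mol too high.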